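Start with what sits on the reacting atoms, and keep the drawing in front of you: `C[CH:8]=[C:7]=O.C1CCC(C[CH:5]=[O:6])C1>>C[C@@H:8]1[C:7](=O)[O:6][C@H:5]1CC1CCCC1`. On the left you have two molecules, a ketene and an aldehyde. In the ketene, C8 carries a methyl group and one hydrogen, and a double bond joins it to C7. What does C7 carry? It has no hydrogen at all: one of its double bonds goes to C8, the other to an unlabelled oxygen. In the aldehyde, C5 carries one hydrogen and a methylene group, and a double bond joins it to O6. Where is the cyclopentane ring? It hangs on that methylene group, so one carbon stands between C5 and the ring.

As drawn, from left to right, this step is a [2+2] cycloaddition of a ketene with a carbonyl compound to a beta-lactone.

Now read the labels across the arrow, atom by atom. Where does C8 end up? On the right it is bonded to C5, so C8-C5 is a new bond. And O6? It is now bonded to C7, so C7-O6 is a new bond as well. That makes two bonds that form, and each of them joins an atom of the ketene to an atom of the aldehyde. What happens to the two double bonds at the reacting atoms? C8-C7 drops to a single bond, and C5-O6 drops to a single bond. The unlabelled oxygen on C7 stays doubly bonded, and it is the carbonyl oxygen of the product.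

Count the atoms of the new ring in the product, and you find four: three carbons and one oxygen. The cyclopentane ring comes through with its five carbons untouched. What do the groups do? They stay where they were: the methyl group and the hydrogen remain on C8, and the hydrogen and the methylene group remain on C5. Both of these atoms are drawn with a defined configuration on the right, so the product as drawn is one stereoisomer, with the methyl group and the cyclopentylmethyl group on neighbouring ring carbons.

A bond's progress is the share made of its change in Wiberg bond order from end to end of the path; the energies, electronic, in the gas phase, at B3LYP-D3(BJ)/def2-SVP, count from the complex of the two partners. 23.5 kcal/mol up to the saddle point, -28.7 kcal/mol from end to end of the path. At the saddle point C8-C5 measures 2.43 Å (bond order 0.29) and C7-O6 measures 1.68 Å (bond order 0.54). There the two forming bonds have come 40% of their way on the mean; in its class, 342 steps computed alike, the median is 34% and eight of ten lie between 29% and 41%: this step lies at the upper edge of that span, within a point of its end. These steps split at their median reaction energy, -30.7 kcal/mol: the more downhill half has its saddle points at a median of 32%, the other half at 36%: 4 points apart, the more downhill half the less far along, but step by step the tie is weak (a correlation of +0.33 between reaction energy and progress; under +0.50): in this class the two halves do not part clearly; this step is of the less downhill half. Three classes, computed alike and ordered by their median reaction energies, each with that median and, behind it, the median of how far the bonds have come at its saddle points: 233 steps of the kind a 1,3-dipolar cycloaddition of a diazo compound to an alkyne: -44.0 kcal/mol, 27%; this step's own class, 342 steps: -30.7 kcal/mol, 34%; 49 steps of the kind a loss of carbon monoxide from a pyrrole-2,3-dione to an imidoylketene: +39.7 kcal/mol, 75%. A next step of this step's class has 7 points to allow for around the class's median: eight of ten or more of its steps keep within that. At the more reliable ωB97M-V/def2-TZVP the median reaction energy for the loss of carbon monoxide from a pyrrole-2,3-dione to an imidoylketene would be about +31 kcal/mol in place of +39.7 kcal/mol.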